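Stand with me at the reactant end of the path, where every bond is still as drawn on the left, and read the whole reaction: `C[C:6]#[N+:5][O-:3].O=S(=O)(c1ccc(Cl)cc1)[C:8]#[N:1]>>C[c:6]1[n:5][o:3][c:8](S(=O)(=O)c2ccc(Cl)cc2)[n:1]1`. As drawn, from left to right, this step is a 1,3-dipolar cycloaddition of a nitrile oxide to a cyano group. Take the nitrile oxide. A methyl group is bonded to C6, C6 is triply bonded to N5, and N5 is bonded to O3. You will see that N5 carries the formal positive charge and O3 the formal negative charge. Now the other molecule. Its cyano group has C8 triply bonded to N1, and C8 is bonded to a sulfur atom. That sulfur atom also carries two oxygen atoms and a benzene ring, and the ring bears a chlorine atom opposite the sulfur.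

What must change? Look to the right of the arrow and you find a ring of five atoms: C6, N5, O3, C8 and N1. Go round it and you will see that two new bonds form, C6-N1 and O3-C8. Each of them joins an end of the nitrile oxide to an end of the cyano group. Read the drawing once more: N5 is bonded to C6 and to O3 on both sides of the arrow, and C8 is bonded to N1 on both sides as well. The methyl group stays on C6, and the sulfur atom stays on C8.

Some housekeeping for you: the level is B3LYP-D3(BJ)/def2-SVP in the gas phase, the energies are given in electronic energy and a barrier is counted from the complex of the two partners, unless something else is named. As for the bonds, the bond orders are of Wiberg's kind, in the IAO basis and the charges are IAO charges.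

Now walk along the path with me. Where does the transition state lie? The transition state comes at 33% of the stretch of the path in which the bonds change. Look at C6-N1 and O3-C8 there: once 33% of the stretch of the path in which the bonds change lies behind, the electronic energy at B3LYP-D3(BJ)/def2-SVP in the gas phase has come to 13.9 kcal/mol above the complex of the two partners; C6-N1 measures 2.10 Å (bond order 0.28), O3-C8 measures 2.13 Å (0.25). How high is that climb? You get a barrier of 13.9 kcal/mol in electronic energy above the complex of the two partners at B3LYP-D3(BJ)/def2-SVP in the gas phase. Beside it stands a barrier of 15.8 kcal/mol in electronic energy above the complex of the two partners at ωB97M-V/def2-TZVP//B3LYP-D3(BJ)/def2-SVP in the gas phase.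

How far have the bond changes come at this saddle point? Judged by how far the bond changes have come at the transition state, 22% on average (under 40% early, over 60% late), the transition state is early; the per cent of the stretch says where it lies on the way, which is another measure. As for the shape of the whole profile, the path has a single stage.

What do C6-N1 and O3-C8 look like towards the close of the stretch? Once 98% of the stretch of the path in which the bonds change lies behind, the electronic energy at B3LYP-D3(BJ)/def2-SVP in the gas phase has come to 40.5 kcal/mol below the complex of the two partners; C6-N1 measures 1.42 Å (bond order 1.15), O3-C8 measures 1.44 Å (1.05). The path goes on beyond the point at 98% of that stretch: the energy there is still 9.2 kcal/mol above the minimum at the product end of the path. For the step as a whole you get a reaction energy that comes to -49.7 kcal/mol in electronic energy between the minima at the two ends of the path at B3LYP-D3(BJ)/def2-SVP in the gas phase.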